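The bonds that form and break appear in this drawing: `[Pd+:2]<-1<-2([c:3]3c(ccc(c3)Nc3nc(C[C@@H](O)C)ns3)C)(<-[P:5](c3ccccc3)(c3ccccc3)CC[P:4]1(c1ccccc1)c1ccccc1)<-[CH2:1]=[CH2:6]2>>[Pd+:2]<-1<-2<-3([CH2:6][CH2:1][c:3]24c(ccc([cH]43)Nc2nc(C[C@H](C)O)ns2)C)<-[P:4](c2ccccc2)(CC[P:5]1(c1ccccc1)c1ccccc1)c1ccccc1`. As drawn, C3-C1 forms, Pd2-C1 breaks, Pd2-C3 loosens and C1-C6 drops from a double to a single bond. The drawing shows an insertion of an alkene into a bond between cationic palladium and an aryl carbon. Arrows in the drawing mark ligand atoms that lend electrons to the metal, and arrows from neighbouring carbons stand for one side-on hold. A neural network potential named OrbMol v2 gave both geometries and energies. On the metal sit C3 of the aryl ring, the alkene C1-C6 and the phosphorus atoms P4 and P5. At the start Pd2 carries bis(diphenylphosphino)ethane. The aryl ring carries a methyl group on the carbon next to C3 and, through an amine nitrogen, a thiadiazole ring with a hydroxypropyl chain. On Pd2, C3 lies opposite P5 at the start and C6 opposite P4 at the end; rearranged forms were left out. At the start the alkene already lies near the plane of the other ligands, and the cost of turning it from an upright form is not counted. At the end the ring that moved is held side-on by Pd2, through C3 and a neighbouring carbon, drawn as two arrows. The complex bears one positive charge, and the counterion was left out.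

The forecaster had the structures, the type of step, the method and a remark on the start, but no number. The forecaster began from a cationic metal in a rigid chelate, with the strong aryl donor weakening P5 and the alkene already in place, which left the aryl free to slide toward C1 with little rotation. An aryl group seemed an easy migrant, its pi system leaning toward the incoming carbon while C3 kept partial bonding to the metal at the transition state. The ortho methyl group was judged to turn the ring roughly perpendicular to the coordination plane, the right orientation for migration, and to relieve some crowding against the phenyl groups as the ring moved away. The remote amine, feeding electrons into the ring, was taken to help the ipso carbon migrate (probably mistakenly, as its lone pair does not reach that carbon from the meta position), while the alcohol chain was left as a spectator unless it folded back. From a cationic centre held by a chelate, the forecaster expected a moderate barrier. With a new carbon-carbon sigma bond and a metal-alkyl bond gained, and the vacant site filled by the side-on hold of the ring, it judged the step clearly downhill. The saddle point was pictured as early to middling, with C3 well on its way to C1 and the bond Pd2-C3 stretched only slightly.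

C3-C1 goes from 2.73 Å in the first minimum to 2.03 Å at the saddle point and to 1.52 Å in the second minimum. For C3-C1 at the saddle point the forecast came to 2.00 Å, 0.03 Å too short. Pd2-C3 is 2.07 Å in the first minimum and 2.14 Å in the transition structure. For Pd2-C3 in the transition state the forecast came to 2.12 Å, 0.02 Å too short. Pd2-C1 is 2.31 Å in the transition state, against 2.34 Å in the first minimum and 2.74 Å in the second minimum. Pd2-C6 moves from 2.10 Å in the transition state to 2.07 Å in the second minimum. C6-C1 is 1.36 Å in the first minimum, 1.43 Å at the saddle point and 1.52 Å in the second minimum. Pd2-P5 goes from 2.34 Å in the first minimum to 2.28 Å at the saddle and to 2.24 Å in the second minimum. Pd2-P4 is 2.32 Å at the saddle, against 2.28 Å in the first minimum and 2.38 Å in the second minimum. OrbMol v2 approximates ωB97M-V/def2-TZVPD; a small network trained at that level on like steps corrected its electronic energies. The angle P5-Pd2-P4 is 85° in the first minimum, 85° at the saddle and 86° in the second minimum. Values are gas-phase electronic energy, measured from the starting form, except where stated. The path passes through a saddle point 10.6 kcal/mol above the start in electronic energy. The barrier is that of a single starting conformer. For the barrier in electronic energy the forecast came to 14.0 kcal/mol, 3.4 kcal/mol too high. The same saddle point gives 11.1 kcal/mol as the free energy of activation at 298 K and one atmosphere (low modes after Grimme). The correction enters the electronic energy only, and the thermal terms are the potential's own. The second minimum sits 20.2 kcal/mol below the first in electronic energy. The guess of -15.0 kcal/mol for end minus start in electronic energy was 5.2 kcal/mol too high. In free energy at 298 K the end lies at -20.0 kcal/mol against the start. This step carries a return barrier of 30.8 kcal/mol in electronic energy. Only this one step of the cycle was computed.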